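In `C1(=O)C(Nc2ccc(C(F)(F)F)cc2)=C([C@H](N1c1ccc(cc1)C(F)(F)F)[c:9]1sc(Br)c[cH:1]1)C(=O)OCC.[CH3:7]>>S1[C:9]([C@H]2N(C(C(=C2C(OCC)=O)Nc2ccc(C(F)(F)F)cc2)=O)c2ccc(cc2)C(F)(F)F)[C@@H:1](C=C1Br)[CH3:7]`, the attacked carbon C1 bears one hydrogen and stands in a five-membered ring with one sulfur atom and a carbon that carries bromine. Its ring neighbour C9 bears no hydrogen; C9 is bonded to the ring sulfur and to a saturated carbon of a second five-membered ring. That saturated carbon carries one hydrogen and is joined to a nitrogen with a para-trifluoromethylphenyl group and to an alkene carbon with the ethyl ester group. The partner is the methyl radical, whose carbon is C7. What happens here is an addition of a small carbon radical to a ring carbon of a five-membered aromatic ring.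

One bond forms, C1-C7, and none is drawn as breaking. C9-C1 becomes a single bond, C1 carries the methyl group beside its hydrogen, and C9 appears in the product with an unpaired electron. Two lengths are open: how close does C7 come to C1 in the transition state, and how far has the ring bond C9-C1 stretched there? The optimised transition state has C1-C7 at 2.19 Å in the transition structure, set against C1-C7 at 1.54 Å in the path's last minimum. For the ring bond, the calculation yields a C9-C1 separation of 1.36 Å in the path's first minimum, C9-C1 at 1.39 Å in the transition structure and C9-C1 at 1.50 Å at the product end.

How high is the barrier, and where does the step lie in energy? The neural network potential OrbMol v2 yielded the coordinates and energies. Here the scale is gas-phase electronic energy, from the separate molecules. The addition of the methyl radical to C1 faces a 6.9 kcal/mol barrier. This step has a reaction energy that comes to -21.0 kcal/mol between the separated, relaxed molecules of the two sides. The path was followed from a single initial conformer. The potential was fitted to ωB97M-V with def2-TZVPD. To agree with DFT on similar steps, the energy of the separated reactants was raised by four tenths of a kcal/mol.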